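The nitrile sulfide `N#CC[C:7]#[N+:8][S-:2]` ends in sulfur S2, which is joined through N8 to C7, and C7 carries a cyanomethyl group. As drawn, N8 has a formal positive charge and S2 a formal negative charge. The alkene `C[C:6](C)=[CH:9]CC#N` has two methyl groups on C6, while C9 bears one hydrogen and a further cyanomethyl group. Each end of the dipole can reach either end of the alkene, and two rival paths start from this one pair of molecules. The methyl-bearing carbon at carbon path is drawn as `N#CC[C:7]#[N+:8][S-:2].C[C:6](C)=[CH:9]CC#N>>C[C:6]1(C)[C:7](CC#N)=[N:8][S:2][C@H:9]1CC#N`: C7-C6 and S2-C9 form. The methyl-bearing carbon at sulfur path is drawn as `N#CC[C:7]#[N+:8][S-:2].C[C:6](C)=[CH:9]CC#N>>C[C:6]1(C)[S:2][N:8]=[C:7](CC#N)[C@H:9]1CC#N`: C7-C9 and S2-C6 form. On both paths C6-C9 drops to a single bond, and C7-N8, drawn triple in the dipole, is drawn double in the products. Both products, `CC1(C)C(CC#N)=NS[C@H]1CC#N` and `CC1(C)SN=C(CC#N)[C@H]1CC#N`, hold a five-membered ring of sulfur, nitrogen and three carbons. They differ in the ring carbon joined to sulfur: one with a hydrogen and a cyanomethyl group in the first product, one with two methyl groups in the second.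

The forecaster reasoned that the question would be one of regiochemistry at the transition state. It argued that sulfur would tolerate the two methyl groups on C6 through its long forming bond. Joining C7 to C6 should press the cyanomethyl group of the dipole against those two methyl groups and should raise that barrier. The forecaster thought that the filled orbital of the alkene would have its larger lobe on C9 and that the empty orbital of the dipole would have its larger lobe on C7. That match should join C7 to C9 and S2 to C6. The forecaster expected that the methyl-bearing carbon at sulfur path would have the lower barrier.

The level is ωB97M-V/def2-TZVP//B3LYP-D3(BJ)/def2-SVP in the gas phase and the energies are given in electronic energy, unless something else is named; a barrier is counted from the separated molecules. On the two barriers, the blind forecast that the methyl-bearing carbon at sulfur path would have the lower barrier does not hold: the barrier in electronic energy above the separated molecules at ωB97M-V/def2-TZVP//B3LYP-D3(BJ)/def2-SVP in the gas phase on the methyl-bearing carbon at carbon path, 7.6 kcal/mol, and that on the methyl-bearing carbon at sulfur path, 6.9 kcal/mol, are about the same.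

The next question concerns the two transition states and the bonds that form there. The bond orders are of Wiberg's kind, in the IAO basis, at B3LYP-D3(BJ)/def2-SVP. The transition state is early in both paths. C7-C6 stands at 30% of its change in bond order at the transition state of the methyl-bearing carbon at carbon path, and S2-C9 stands at 27% of its change in bond order. In the rival pairing of atoms, C7-C9 stands at 29% of its change in bond order at the transition state of the methyl-bearing carbon at sulfur path, and S2-C6 stands at 25% of its change in bond order. Set side by side, the two paths are about the same in the mean share of their change in bond order that the two forming bonds have made and the synchronicity, all at the transition state.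

Now the two barriers can be placed against each other: the barrier in electronic energy above the separated molecules at ωB97M-V/def2-TZVP//B3LYP-D3(BJ)/def2-SVP in the gas phase of the methyl-bearing carbon at sulfur path and that of the methyl-bearing carbon at carbon path lie 0.7 kcal/mol apart, which counts as about the same. The methyl-bearing carbon at sulfur path and the methyl-bearing carbon at carbon path lie too close to name a winner.

For the two ring products, the reaction energy in electronic energy between the separate, relaxed molecules of the two sides at ωB97M-V/def2-TZVP//B3LYP-D3(BJ)/def2-SVP in the gas phase on the methyl-bearing carbon at carbon path, -58.5 kcal/mol, and that on the methyl-bearing carbon at sulfur path, -57.8 kcal/mol, are about the same. A final comparison takes the barriers at the level of the geometries, where the barrier in electronic energy above the separated molecules at B3LYP-D3(BJ)/def2-SVP in the gas phase on the methyl-bearing carbon at carbon path, 2.3 kcal/mol, and that on the methyl-bearing carbon at sulfur path, 1.5 kcal/mol, are about the same.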